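Student: Which bonds have to change in `N#CC[N:2]=[N+:5]=[N-:4].CC(=O)C1=CC(=O)[CH:3]=[CH:7]C1=O>>CC(=O)C1=CC(=O)[C@@H:3]2[N:4]=[N:5][N:2](CC#N)[C@@H:7]2C1=O`?

Tutor: Two bonds have to be made: N2-C7 and N4-C3. Both run between the two molecules. In the azide the nitrogen chain is N2, N5, N4, with N5 in the middle, N4 at the free end, and N2 carrying a methylene group that holds the cyano group. The other partner is a six-membered ring with two ring carbonyl groups and two carbon-carbon double bonds, and an acetyl group stands on one of those double bonds. The ring's other double bond joins C3 and C7. Each of these two carbons carries one hydrogen and is bonded to a ring carbonyl carbon.

No bond breaks outright as drawn. C7-C3 drops to a single bond. N2-N5 drops to a single bond as well. In the product, N2, N5, N4, C3 and C7 stand in one ring, with a double bond between N4 and N5. The cyano group, the two ring carbonyl groups and the acetyl group are drawn the same on both sides.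

As drawn, from left to right, this step is a 1,3-dipolar cycloaddition of an azide to an alkene.

Now we can follow the path from the reactant end to the product end. For the energies, unless something else is named, barriers are counted from the complex of the two partners and given in electronic energy, in the gas phase, at B3LYP-D3(BJ)/def2-SVP. For the bonds, by bond order is meant the Wiberg bond order in the IAO basis, by charge the IAO charge.

The atoms to look at are N2 and C7 on one side, N4 and C3 on the other. Once 2% of the stretch of the path in which the bonds change lies behind, the electronic energy at B3LYP-D3(BJ)/def2-SVP in the gas phase has come to 7.2 kcal/mol above the complex of the two partners; N2-C7 measures 2.50 Å (bond order 0.06), N4-C3 measures 2.73 Å (0.04).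

Where does the transition state lie? The transition state comes at 55% of the stretch of the path in which the bonds change.

How high is the climb to it? The calculation gives a barrier of 19.5 kcal/mol at B3LYP-D3(BJ)/def2-SVP in the gas phase, in electronic energy, above the complex of the two partners. Beside it stands a barrier of 22.7 kcal/mol at ωB97M-V/def2-TZVP//B3LYP-D3(BJ)/def2-SVP in the gas phase, in electronic energy, above the complex of the two partners.

Look again at N2 with C7 and N4 with C3. Once 55% of the stretch of the path in which the bonds change lies behind, the electronic energy at B3LYP-D3(BJ)/def2-SVP in the gas phase has come to 19.5 kcal/mol above the complex of the two partners; N2-C7 measures 2.02 Å (bond order 0.40), N4-C3 measures 2.10 Å (0.39).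

Next, the point at 55% of that stretch is not the path's end: its energy stands 26.4 kcal/mol above the minimum at the product end of the path. The step as a whole comes to a -6.9 kcal/mol reaction energy at B3LYP-D3(BJ)/def2-SVP in the gas phase, in electronic energy, between the minima at the two ends of the path.

Do N2-C7 and N4-C3 change one after the other, or together? Along the path N2-C7 and N4-C3 change together. N2-C7 is half changed at 60% of the stretch of the path in which the bonds change, and N4-C3 is half changed at 61% of that stretch.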